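How high is the barrier of the step `c1cc([C:7]([CH:4]=[C:2]=[O:8])=[O:1])co1.CO[C:5]#[CH:10]>>CO[c:5]1[o:1][c:7](-c2ccoc2)[cH:4][c:2](=[O:8])[cH:10]1`, and what does its transition state look like? The forecaster had the structures, the bonds that change, the level and the medium before it, and it saw no number of the calculation. O1 is the carbonyl oxygen on C7, and C7 also carries a furyl group. C4 links C7 to C2, and C2 holds O8 as a ketene. On the alkyne, C5 bears the methoxy group and C10 bears the terminal hydrogen. Two bonds form, O1-C5 and C2-C10. The drawn product holds a new six-membered ring.

As drawn, from left to right, this step is a [4+2] cycloaddition of an alpha-oxoketene with an alkyne to a 4H-pyran-4-one. Partner A is `[O:8]=[C:2]=[CH:4][C:7](=[O:1])c1ccoc1`, which bears O1, C2, C4, C7 and O8, and partner B is `[CH:10]#[C:5]OC`, which bears C5 and C10.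

The forecaster pictured O1, C7, C4 and C2 as a four-atom oxa-diene and the alkyne as the two-atom partner. It reasoned that the conjugated acyl group should make C2 strongly electrophilic. The forecaster argued that the methoxy group would make C10 the nucleophilic end and leave C5 positively polarized. It expected C10 to attack C2 and O1 then to close onto C5. It expected C2-C10 to be the shorter contact at the saddle point and O1-C5 to be much longer. The forecaster expected the polarity match and the gain of the pyranone ring to lower the barrier. The forecaster judged that the transition state should be early, since the bond formation would be small and the step should be clearly exothermic.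

The calculation locates a saddle point with a single imaginary frequency of 249i cm-1. The optimised structure has C2-C10 at 2.11 Å at the transition state, and the forecast of 2.15 Å for C2-C10 came out 0.04 Å too long, which counts as a hit. At the oxygen end the same structure has O1-C5 at 2.65 Å, and the forecast of 2.75 Å for O1-C5 came out 0.10 Å too long, which counts as a hit. Both contacts close in the product, with C2-C10 at 1.46 Å at the product end of the path and O1-C5 at 1.35 Å.

The height of the step is the next question. Barriers are counted from the complex of the two partners; unless something else is named they are given in enthalpy, in the gas phase, at ωB97M-V/def2-TZVP//B3LYP-D3(BJ)/def2-SVP. One reference point is a barrier of 2.8 kcal/mol in electronic energy above the separated molecules at B3LYP-D3(BJ)/def2-SVP in the gas phase. The barrier that counts here is a barrier of 13.7 kcal/mol in enthalpy above the complex of the two partners at ωB97M-V/def2-TZVP//B3LYP-D3(BJ)/def2-SVP in the gas phase. The blind forecast of 12.0 kcal/mol for the barrier in enthalpy above the complex of the two partners at ωB97M-V/def2-TZVP//B3LYP-D3(BJ)/def2-SVP in the gas phase came out 1.7 kcal/mol too low, which counts as a hit. For the whole step the calculation arrives at a reaction energy in enthalpy between the minima at the two ends of the path at ωB97M-V/def2-TZVP//B3LYP-D3(BJ)/def2-SVP in the gas phase that comes to -62.1 kcal/mol.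

What does it cost to bring the partners into their saddle-point shapes? The electronic distortion energy of partner B at B3LYP-D3(BJ)/def2-SVP in the gas phase, 5.2 kcal/mol, is smaller than that of partner A, 15.9 kcal/mol. Set against that stands an electronic interaction energy of -18.4 kcal/mol between the two distorted partners at the transition state at B3LYP-D3(BJ)/def2-SVP in the gas phase. Among the frontier orbitals, the gap from the HOMO of partner B to the LUMO of partner A at B3LYP-D3(BJ)/def2-SVP, 5.0 eV, is smaller than the gap from the HOMO of partner A to the LUMO of partner B at B3LYP-D3(BJ)/def2-SVP, 8.2 eV.

The remaining question is how far the bonds have come. By bond order is meant the Wiberg bond order in the IAO basis, at B3LYP-D3(BJ)/def2-SVP. The saddle point has a bond order of 0.30 for C2-C10 at the transition state and a bond order of 0.03 for O1-C5. Within partner A stand a bond order of 1.17 for C7-C4, a bond order of 1.63 for O1-C7 and a bond order of 1.48 for C4-C2. The alkyne of partner B has a bond order of 2.40 for C5-C10. C2-C10 makes up 96% of the stretching of the two forming bonds in the imaginary mode. C2-C10 has made 28% of its change in bond order at the transition state, and O1-C5 has made 2% of its change in bond order. On average the two forming bonds stand at 15% of their change in bond order. The blind forecast that the transition state would be early holds: the saddle point is early.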